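`C[N+:3]([C-:1](c1ccc(F)cc1)[CH:5]=[CH2:8])=[CH2:9]>>C[N:3]1[C:1](c2ccc(F)cc2)=[CH:5][CH2:8][CH2:9]1`

`C[N+:3]([C-:1](c1ccccc1F)[CH:5]=[CH2:8])=[CH2:9]>>C[N:3]1[C:1](c2ccccc2F)=[CH:5][CH2:8][CH2:9]1`

Read from left to right, both reactions drawn here are of one class: each is a 1,5-electrocyclisation of a C-vinyl azomethine ylide.

Both reactions share one reacting chain of five atoms, C9, N3, C1, C5 and C8. In each reactant N3 carries a methyl group, a double bond to the methylene carbon C9 and a single bond to C1, and it bears the formal positive charge. C1 bears the formal negative charge, a fluorophenyl ring and a vinyl group, whose inner carbon is C5 and whose terminal methylene carbon is C8. In both reactions one bond forms, C9-C8, and it joins the two ends of the chain; no bond breaks. In the same step N3-C9 drops to a single bond, C5-C8 drops to a single bond and C1-C5 rises to a double bond.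

The one change lies in the ring on C1, next to the reacting atoms. In the 4-fluorophenyl member the fluorine stands on the ring carbon opposite the one bonded to C1, and in the 2-fluorophenyl member on a ring carbon adjacent to it. Each product is neutral and holds a five-membered ring of N3, C1, C5, C8 and C9.

Both media use one set of geometries, optimised in the gas phase; a barrier means, for both members, the height above the reactant at its lowest located minimum; at 1.0 kcal/mol or less a gap counts as too close to call; all barriers here are electronic energies from one level, B3LYP-D3(BJ)/def2-SVP. In the gas phase one finds a barrier of 10.6 kcal/mol for the 4-fluorophenyl member and of 12.0 kcal/mol for the 2-fluorophenyl member; the gap is 1.4 kcal/mol, and the lower barrier is the 4-fluorophenyl member's. The 4-fluorophenyl member comes to a barrier of 10.6 kcal/mol in a conductor-like polarizable continuum model of toluene, the 2-fluorophenyl member to one of 11.9 kcal/mol; the gap is 1.3 kcal/mol, and the lower barrier is the 4-fluorophenyl member's. The change from the gas phase to the conductor-like model of toluene moves the 4-fluorophenyl member's barrier by 0.0 kcal/mol and the 2-fluorophenyl member's by -0.1 kcal/mol; the 2-fluorophenyl member's barrier less the 4-fluorophenyl member's makes a gap of +1.4 kcal/mol before the change and of +1.3 kcal/mol after, a move of 0.1 kcal/mol. Taking the counted pairs of the class together, 141 pairs of 99 reactions, a gap moves by 0.2 kcal/mol in the median where a barrier moves by 0.2 kcal/mol (sizes alone), and by 0.5 kcal/mol or less in eight pairs of ten; where the gap is called in the gas phase, in 72 pairs, the order holds in the conductor-like model of toluene in 62, turns in none and is too close to call in 10; the count takes in this pair too. For a further pair of this class, the gap in the conductor-like model of toluene is estimated as the gap in the gas phase, plus or minus 0.5 kcal/mol in eight cases of ten; a barrier by itself moves by 0.2 kcal/mol in the median, no further than a gap (0.2 kcal/mol); what is counted is what the change of medium does to a pair's gap, not the error of the continuum model. For this pair the gap's move is 0.1 kcal/mol: within the 0.5 kcal/mol that covers eight cases of ten; the 4-fluorophenyl member has the lower barrier in the gas phase and in the conductor-like model of toluene alike: the order holds.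

How often such an estimate holds was counted on some computed cases of the class; for further cases it may hold less often.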